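What is the barrier of the step `C1CC1[NH2+:7][BH3-:8].c1coc([CH:5]=[O:9])n1>>C1CC1[NH:7][BH2:8].c1coc([CH2:5][OH:9])n1`, and what does its transition state look like?

The forecaster could see the structures, the bonds that change, the level and the medium; it could see no number of the calculation. As drawn, from left to right, this step is a transfer of two hydrogens from an amine borane to a carbonyl group. Partner A is `[BH3-:8][NH2+:7]C1CC1`, which bears H8, H7, N7 and B8, and partner B is `[O:9]=[CH:5]c1ncco1`, which bears C5 and O9.

The drawing can be read directly. Partner A has H8 on boron and H7 on nitrogen, with formal charges on B8 and N7 and a three-membered carbon ring on N7. Partner B has C5 doubly bonded to O9, and C5 stands on a five-membered ring that holds one oxygen and one nitrogen. Across the step H8 passes from B8 to C5, and H7 passes from N7 to O9. Two bonds form, H8-C5 and H7-O9, and two break, B8-H8 and H7-N7. C5-O9 drops to a single bond.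

The forecaster reasoned that a hydridic hydrogen on boron and a protic hydrogen on nitrogen would move together across the carbonyl group. It reasoned that the ring on C5 would withdraw density from that carbon and make it a better hydride acceptor. The forecaster expected a large driving force from strong new bonds to carbon and oxygen. The forecaster inferred a definite barrier from these points. B8-H8 should be stretched beyond its normal length at the transition state. H8-C5 should still be longer there than a normal carbon-hydrogen bond. The forecaster pictured a geometry roughly midway between reactant and product. It concluded that the transition state would be central.

Now the energies. The level is ωB97M-V/def2-TZVP//B3LYP-D3(BJ)/def2-SVP in the gas phase, the energies are given in electronic energy and a barrier is counted from the separated molecules, unless something else is named. For the step as a whole the calculation gives a -25.7 kcal/mol reaction energy at ωB97M-V/def2-TZVP//B3LYP-D3(BJ)/def2-SVP in the gas phase, in electronic energy, between the separate, relaxed molecules of the two sides. On the way there the two partners have to pass a 3.5 kcal/mol barrier at ωB97M-V/def2-TZVP//B3LYP-D3(BJ)/def2-SVP in the gas phase, in electronic energy, above the separated molecules. The blind forecast of 22.0 kcal/mol for the barrier in electronic energy above the separated molecules at ωB97M-V/def2-TZVP//B3LYP-D3(BJ)/def2-SVP in the gas phase was 18.5 kcal/mol too high.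

The next question concerns the bonds that carry the two hydrogens. For the bond that H8 leaves, the path begins with a B8-H8 distance of 1.23 Å at the reactant end of the path and continues to a B8-H8 distance of 1.39 Å at the transition state. The forecast of 1.36 Å for B8-H8 was 0.03 Å too short, which counts as a hit. The receiving carbon shows an H8-C5 distance of 1.11 Å at the product end of the path, set against an H8-C5 distance of 1.40 Å at the transition state. As for this new carbon-hydrogen distance, the forecast of 1.48 Å for H8-C5 was 0.08 Å too long, which counts as a hit. The second hydrogen, H7, starts out with an H7-N7 distance of 1.03 Å at the reactant end of the path and continues to an H7-N7 distance of 1.14 Å at the transition state. On the oxygen side the optimised structure has an H7-O9 distance of 1.37 Å, set against an H7-O9 distance of 0.97 Å at the product end of the path.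

What does it cost to reach this geometry? Each partner pays for it, and the electronic distortion energy of partner B at B3LYP-D3(BJ)/def2-SVP in the gas phase, 15.4 kcal/mol, is smaller than that of partner A, 21.4 kcal/mol. Against that stands an electronic interaction energy of -39.8 kcal/mol between the two distorted partners at the transition state at B3LYP-D3(BJ)/def2-SVP in the gas phase.

Next come the electrons. Charges are IAO charges and bond orders are Wiberg bond orders in the IAO basis, at B3LYP-D3(BJ)/def2-SVP. Between the two molecules, partner A has given up 0.30 e of charge at the transition state, and partner B has taken up 0.30 e of charge at the transition state. The boron centre runs from -0.35 e on B8 at the reactant end of the path to -0.16 e on B8 at the transition state. The oxygen runs from -0.40 e on O9 at the reactant end of the path to -0.53 e on O9 at the transition state. The travelling hydrogen H8 runs from -0.05 e on H8 at the reactant end of the path to 0.05 e on H8 at the transition state.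

How far has each bond come at the saddle point? On the side of H8, B8-H8 has made 49% of its change in bond order, and H8-C5 has made 46% of its change in bond order. On the side of H7, H7-N7 has made 30% of its change in bond order, and H7-O9 has made 31% of its change in bond order. The heavy-atom framework of the two partners stands at C5-O9 with a bond order of 1.37 and B8-N7 with a bond order of 0.91. Along the path the bonds change in one stage. On average the four forming and breaking bonds stand at 39% of their change in bond order at the transition state. The blind forecast that the transition state would be central does not hold: the transition state is early.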